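`CC(=O)/[CH:7]=[N+:3](/C)[O-:1].COC(=O)O[CH:2]=[CH2:8]`

Start with the five atoms of the ring in which the bonds change: count round from C7 to N3, on to O1, across to C8, then to C2 and back to C7. Here is the reaction as drawn: `CC(=O)/[CH:7]=[N+:3](/C)[O-:1].COC(=O)O[CH:2]=[CH2:8]>>COC(=O)O[C@H:2]1[C@@H:7](C(C)=O)[N:3](C)[O:1][CH2:8]1`. The step drawn here, read from left to right, is a 1,3-dipolar cycloaddition of a nitrone to an alkene.

What do you read off the left-hand side? In one partner, C7 carries an acetyl group and a hydrogen and has a double bond to N3. N3 carries a methyl group and a formal positive charge, and O1, bonded to N3, carries a formal negative charge. In the other partner, C2 and C8 share a double bond. C2 carries the methoxycarbonyloxy group through its oxygen, and C8 is a methylene end.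

Now the right-hand side. Two bonds form, C7-C2 and O1-C8, so a ring closes. C7-N3 drops to a single bond, and C2-C8 drops to a single bond. In the drawn product, N3 and O1 carry no formal charge and stay bonded to each other, while the acetyl, methyl and methoxycarbonyloxy groups all stay on their atoms. The path followed here is exo, and s-trans at the carbonyl group on C7.

So you have three things to settle: where the transition state lies, how far the forming bonds have changed there, and how high it stands. You also need two conventions. Unless something else is named, barriers are counted from the complex of the two partners and given in electronic energy, in the gas phase, at B3LYP-D3(BJ)/def2-SVP. Bond orders are Wiberg bond orders in the IAO basis.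

Keep your eye on the pairs C7 with C2 and O1 with C8. The point at 3% of the stretch of the path in which the bonds change has an electronic energy at B3LYP-D3(BJ)/def2-SVP in the gas phase of 6.8 kcal/mol above the complex of the two partners, with 2.75 Å for C7-C2 (bond order 0.05), 2.50 Å for O1-C8 (0.06).

Where, then, does the transition state lie? The transition state comes at 53% of the stretch of the path in which the bonds change.

And how far have the two forming bonds changed there? The two forming bonds have made 43% of their change in bond order at the transition state, on average: by that measure (under 40% early, over 60% late) it is central; where it lies on the way, in per cent of the stretch, is another measure. The path runs in one stage.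

How high is the climb? The calculation gives a barrier of 19.6 kcal/mol at B3LYP-D3(BJ)/def2-SVP in the gas phase, in electronic energy, above the complex of the two partners. Beside it stands a barrier of 21.8 kcal/mol at ωB97M-V/def2-TZVP//B3LYP-D3(BJ)/def2-SVP in the gas phase, in electronic energy, above the complex of the two partners.

Now return to C7-C2 and O1-C8. The point at 100% of the stretch of the path in which the bonds change has an electronic energy at B3LYP-D3(BJ)/def2-SVP in the gas phase of 9.5 kcal/mol below the complex of the two partners, with 1.68 Å for C7-C2 (bond order 0.88), 1.50 Å for O1-C8 (0.91). Note that the point at 100% of that stretch is not the path's end: its energy stands 5.9 kcal/mol above the minimum at the product end of the path. For the step as a whole, the calculation gives a -15.4 kcal/mol reaction energy at B3LYP-D3(BJ)/def2-SVP in the gas phase, in electronic energy, between the minima at the two ends of the path.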